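`FC(F)(F)[C:4]([CH:7]=[C:3]=[O:9])=[O:1].FC(F)(F)[C:8]#[CH:2]>>FC(F)(F)[c:4]1[cH:7][c:3](=[O:9])[cH:2][c:8](C(F)(F)F)[o:1]1`

`FC(F)(F)[C:4]([CH:7]=[C:3]=[O:9])=[O:1].CS[C:8]#[CH:2]>>CS[c:8]1[o:1][c:4](C(F)(F)F)[cH:7][c:3](=[O:9])[cH:2]1`

As drawn, from left to right, either reaction is a [4+2] cycloaddition of an alpha-oxoketene with an alkyne to a 4H-pyran-4-one.

Both reactions start from the same alpha-oxoketene, `[O:9]=[C:3]=[CH:7][C:4](=[O:1])C(F)(F)F`, and the same atoms do the work in each flask drawing. In that molecule the ketone carbon C4 carries a trifluoromethyl group and is double-bonded to O1. C4 is joined to C7, a carbon with one hydrogen, and C7 is double-bonded to the ketene carbon C3, which is double-bonded to O9. The partner is an alkyne in each case, with a hydrogen on C2 and a substituent on C8.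

Two bonds form, the same two in the trifluoromethyl member and the methylthio member: O1-C8 and C3-C2. As drawn, no bond breaks outright. C4-C7 rises to a double bond, O1-C4 drops to a single bond, C7-C3 drops to a single bond, and the triple bond C8-C2 becomes a double bond.

The one group changed is the one on C8: a trifluoromethyl group in the trifluoromethyl member, `C#CC(F)(F)F`, and a methylthio group, attached through sulfur, in the methylthio member, `C#CSC`. That group sits directly on a reacting atom, the alkyne carbon that takes the new bond to O1.

Each product has a six-membered ring of five carbons and one oxygen. The trifluoromethyl member gives `[O:9]=[c:3]1[cH:7][c:4](C(F)(F)F)[o:1][c:8](C(F)(F)F)[cH:2]1`, with a trifluoromethyl group on C4 and on C8. The methylthio member gives `CS[c:8]1[cH:2][c:3](=[O:9])[cH:7][c:4](C(F)(F)F)[o:1]1`, with the trifluoromethyl group on C4 and the methylthio group on C8.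

The barriers are told in electronic energy, in the gas phase; both levels are asked on one set of geometries, optimised at B3LYP-D3(BJ)/def2-SVP; the two barriers have one kind of zero: the separated molecules; which barrier is the lower is said only for gaps over 1.0 kcal/mol. The trifluoromethyl member's barrier stands at 14.8 kcal/mol and the methylthio member's at 2.1 kcal/mol at B3LYP-D3(BJ)/def2-SVP; the methylthio member's is the lower by 12.7 kcal/mol. At ωB97M-V/def2-TZVP the calculation gives 22.8 kcal/mol for the trifluoromethyl member and 9.8 kcal/mol for the methylthio member: the two lie 13.0 kcal/mol apart, and the methylthio member has the lower barrier. Between B3LYP-D3(BJ)/def2-SVP and ωB97M-V/def2-TZVP the two barriers move by +8.0 kcal/mol (the trifluoromethyl member) and +7.7 kcal/mol (the methylthio member); the methylthio member's barrier less the trifluoromethyl member's makes a gap of -12.7 kcal/mol before the change and of -13.0 kcal/mol after, a move of 0.3 kcal/mol. Taking the counted pairs of the class together, 299 pairs of 216 reactions, barriers move by 7.6 kcal/mol in the median, gaps by 0.5 kcal/mol, each taken without its sign; in eight of ten pairs the gap moves by 0.9 kcal/mol at most; counted over the 196 pairs whose gap is called at B3LYP-D3(BJ)/def2-SVP: the same order at ωB97M-V/def2-TZVP in 168, the other order in none, too close to call in 28; this pair is one of those counted. For a further pair of this class, the gap at B3LYP-D3(BJ)/def2-SVP stands for the gap at ωB97M-V/def2-TZVP, give or take 0.9 kcal/mol in eight cases of ten; a barrier by itself moves by 7.6 kcal/mol in the median, at least twice as far as a gap (0.5 kcal/mol); these numbers are on the change of level alone, not on how true either level is. This pair's own move of the gap, 0.3 kcal/mol, lies within the 0.9 kcal/mol of eight in ten; the methylthio member has the lower barrier at B3LYP-D3(BJ)/def2-SVP and at ωB97M-V/def2-TZVP alike: the order holds.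

How often such an estimate holds was counted on some computed cases of the class; for further cases it may hold less often.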